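`C[C:3]1(C)[C:2](=O)[O:8][C@@H:6]1c1ccncc1>>C[C:3](C)=[CH:6]c1ccncc1.O=[C:2]=[O:8]`

`C[C:3]1(C)[C:2](=O)[O:8][C@@H:6]1C=O>>C[C:3](C)=[CH:6]C=O.O=[C:2]=[O:8]`

The two reactions drawn here belong to one class: read from left to right, each is a loss of carbon dioxide from a beta-lactone ([2+2] cycloreversion to an alkene).

Single change between the two structures: the group on C6, a 4-pyridyl ring in the 4-pyridyl member and a formyl group in the formyl member. In the 4-pyridyl member the ring is bonded to C6 through the carbon opposite its nitrogen; in the formyl member the bond runs to the formyl carbon. Each reactant is a four-membered lactone with three carbons and one oxygen in the ring. Walking round it: C2 is the carbonyl carbon and is bonded to O8 and C3; C3 carries two methyl groups and is bonded to C6; C6 carries one hydrogen and the varied group and is bonded to O8, which closes the ring. Both reactions change the same atoms. Two bonds break, C3-C2 and C6-O8, and no new bond forms between atoms that were apart. C3-C6 rises to a double bond, and O8-C2 rises to a double bond. The varied group sits directly on a reacting atom, C6, which loses its bond to O8. One product is carbon dioxide, built from C2, O8 and the carbonyl oxygen on C2. The other is an alkene with two methyl groups on C3 and, on C6, one hydrogen and the varied group.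

All barriers here come from one level, B3LYP-D3(BJ)/def2-SVP, in the gas phase; two barriers that lie 1.0 kcal/mol or less apart count as too close to call; a barrier means, for both members, the height above the reactant at its lowest located minimum; the geometries come from B3LYP-D3(BJ)/def2-SVP for both kinds of energy, the harmonic frequencies from the same level; the free energies are for 298.15 K, each molecule taken as an ideal gas at 1 atm.

The 4-pyridyl member comes to a barrier of 39.3 kcal/mol in electronic energy, the formyl member to one of 40.5 kcal/mol: the 4-pyridyl member has the lower barrier, by 1.2 kcal/mol.

For the 4-pyridyl member the barrier in free energy is 36.0 kcal/mol, for the formyl member it is 38.1 kcal/mol: the two lie 2.1 kcal/mol apart, and the 4-pyridyl member has the lower barrier.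

The change from electronic energy to free energy moves the 4-pyridyl member's barrier by -3.3 kcal/mol and the formyl member's by -2.4 kcal/mol; with its sign, as the formyl member's barrier less the 4-pyridyl member's, the gap reads +1.2 kcal/mol and then +2.1 kcal/mol: a move of 0.9 kcal/mol.

Across 196 counted pairs of 106 reactions in this class, by size, the median move is 3.1 kcal/mol for a barrier and 0.3 kcal/mol for a gap, and eight gaps of ten move by 0.7 kcal/mol or less; among the 151 pairs with a called gap in electronic energy the order is the same in free energy for 142, the other way round for none and too close to call for 9; the count takes in this pair too.

Turning to a further pair of the class, the gap in electronic energy stands for the gap in free energy, give or take 0.7 kcal/mol in eight cases of ten; a single barrier is another matter: its median move, 3.1 kcal/mol, is at least twice the gap's, 0.3 kcal/mol; none of these numbers says how accurate the harmonic treatment is.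

With 0.9 kcal/mol, the move of this pair's gap lies beyond the allowance of 0.7 kcal/mol; the order of the two holds, with the 4-pyridyl member the lower in electronic energy as in free energy.

How often such an estimate holds was counted on some computed cases of the class; for further cases it may hold less often.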